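The molecule is `C1=CCC=C1`, a ring of five carbon atoms, drawn with labels as `[CH:6]1=[CH:1][CH2:2][CH:3]=[CH:5]1`. C2 is the one saturated ring carbon and it carries H2. Its two ring neighbours are C1 and C3, and each of them is one end of a double bond as drawn: C1 to C6, C3 to C5. C6 and C5 are joined by a single bond that closes the ring.

The product, `[CH:6]1=[CH:5][CH2:3][CH:2]=[CH:1]1`, is the same molecule with the hydrogen one place further round the ring. H2-C2 breaks and H2-C3 forms. The drawn double bonds shift with it: C2-C1 rises to a double bond, C6-C5 rises to a double bond, C1-C6 drops to a single bond, C5-C3 drops to a single bond. Reactant and product have the same drawn structure, and only the labels tell them apart.

Several things are open. Does the hydrogen cross in one go, or does it rest somewhere on the way? Where on the path does the transition state lie? How far along is each of the two bonds to H2 there? How high is the barrier?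

As to the shape of the path, the path has a single stage.

To follow the hydrogen, two conventions are needed. For the bonds, bond orders are Wiberg bond orders in the IAO basis. For the energies, the level is B3LYP-D3(BJ)/def2-SVP in the gas phase and the energies are given in electronic energy, unless something else is named; a barrier is counted from the minimum at the reactant end of the path.

The thing to look at on the reactant side of the path is the place of H2 between the carbon it leaves and the carbon it goes to. The calculation finds that 27% into the stretch of the path in which the bonds change, the electronic energy at B3LYP-D3(BJ)/def2-SVP in the gas phase stands at 19.5 kcal/mol above the minimum at the reactant end of the path; H2-C3 is 1.57 Å long (bond order 0.16), H2-C2 is 1.17 Å long (0.73).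

Where does the transition state come? The calculation finds that the transition state comes at 50% of the stretch of the path in which the bonds change, and judged by how far the bond changes have come, the transition state is central.

What do the two bonds to H2 look like at that place? In the calculation, 50% into the stretch of the path in which the bonds change, the electronic energy at B3LYP-D3(BJ)/def2-SVP in the gas phase stands at 26.6 kcal/mol above the minimum at the reactant end of the path; H2-C3 is 1.31 Å long (bond order 0.44), H2-C2 is 1.31 Å long (0.44).

Which of the two bonds has come further there? According to the calculation, at the transition state, H2-C2 and H2-C3 are about equally far along. The halfway marks of the two bonds can be placed beside this: H2-C2 is half changed at 49% of the stretch of the path in which the bonds change, and H2-C3 is half changed at 51% of that stretch.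

How high is the climb? For the path's own geometry level the calculation gives a barrier of 26.6 kcal/mol in electronic energy above the minimum at the reactant end of the path at B3LYP-D3(BJ)/def2-SVP in the gas phase. With the energy taken again on the same geometries, it gives a barrier of 26.6 kcal/mol in electronic energy above the minimum at the reactant end of the path at ωB97M-V/def2-TZVP//B3LYP-D3(BJ)/def2-SVP in the gas phase.

What remains is the product end, where the distance of H2 from its old carbon and the energy still held by the molecule are the things to look at. The calculation finds that 97% into the stretch of the path in which the bonds change, the electronic energy at B3LYP-D3(BJ)/def2-SVP in the gas phase stands at 8.0 kcal/mol above the minimum at the reactant end of the path; H2-C3 is 1.13 Å long (bond order 0.85), H2-C2 is 1.85 Å long (0.04).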